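The amino acid on the left, `C[CH2:6][CH:4](N)[C:7](C)(C)[C:2](=O)O`, has its amino group and an ethyl group on the same carbon, C4, which also carries one hydrogen. Next door, C7 has no hydrogen: it is a quaternary carbon bearing two methyl groups, C4 and the carboxylic acid group, whose carbon is C2. C6 is the methylene carbon of the ethyl group and carries that group's methyl. The step as drawn is `C[CH2:6][CH:4](N)[C:7](C)(C)[C:2](=O)O>>C[C:7](C)=[CH:4]N.C[CH2:6][C:2](=O)O`. Steps of two public data sets, computed anew, with the same pattern of forming, breaking and order-changing bonds between the same elements make up its class.

One molecule goes in and two come out. Two carbon-carbon bonds break: C7-C2, which holds the acid group on the quaternary carbon, and C4-C6, which holds the ethyl group on the carbon bearing nitrogen. One carbon-carbon bond forms, C6-C2, and C7-C4 rises to a double bond. At the saddle point the reacting atoms C2, C7, C4 and C6 form a ring of four atoms, all of them carbon. No bond to hydrogen, nitrogen or oxygen stands among the changes, and no atom carries a formal charge in any of the three structures. The products are `C[C:7](C)=[CH:4]N`, an enamine in which the new double bond joins C7, with its two methyl groups, to C4, with its amino group and hydrogen, and `C[CH2:6][C:2](=O)O`, propanoic acid, in which the new C6-C2 bond ties the former ethyl group to the acid carbon.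

On geometries from B3LYP-D3(BJ)/def2-SVP throughout: electronic energies in the gas phase, with barriers from the minimum at the reactant end of the path. This step's barrier is 84.9 kcal/mol at M06-2X/def2-TZVP and 85.0 kcal/mol at ωB97M-V/def2-TZVP: it moves by +0.1 kcal/mol. Eight of ten of the 413 steps of its class computed alike show a move between -0.9 kcal/mol and +1.7 kcal/mol, with a median of +0.6 kcal/mol: this step lies inside that span. Add the class's median to a barrier at M06-2X/def2-TZVP: in eight of ten or more of these steps the sum lay within 1.5 kcal/mol of the barrier at ωB97M-V/def2-TZVP; on a next step of the class allow for as much. For this step too the sum came within the allowance: 85.5 kcal/mol, 0.5 kcal/mol from its barrier at ωB97M-V/def2-TZVP; without the median added the miss is 0.1 kcal/mol; this step is one of the 413 steps counted.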